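In `C[C:2](c1ccccc1)=[N+:6]=[N-:9].C1[CH:5]=[CH:4]1>>C[C@@:2]1(c2ccccc2)[N:6]=[N:9][C@H:4]2C[C@@H:5]12` the bonds to be made are C2-C5 and N9-C4, and as drawn no bond is broken outright. C2-N6 drops to a single bond, and C4-C5 drops to a single bond. N6-N9 is drawn as a double bond on both sides of the arrow.

Start with the left-hand partner, a diazo compound. C2 carries a methyl group and a phenyl group and is doubly bonded to N6, which bears the formal positive charge; N9, at the end of the chain, bears the formal negative charge and has no other neighbour. The second partner is cyclopropene, a ring of three carbons. C4 and C5 are its two alkene carbons, each with one hydrogen, and the third ring atom is a methylene group. These two carbons are equivalent as drawn, so it makes no difference to the connectivity which of them meets C2.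

The chain joins its two ends, C2 and N9, to the two alkene carbons. At the saddle point the reacting atoms C2, N6, N9, C4 and C5 form a ring of five atoms. The product is a fused bicycle: a five-membered ring of C2, N6, N9, C4 and C5 shares C4-C5 with a three-membered ring that keeps its methylene group. C2 now has four neighbours, the methyl carbon, the phenyl ring, N6 and C5, and N9 is bonded to N6 and C4. Both nitrogen atoms stay in the product, and every atom there is neutral as drawn. C2, C4 and C5 are stereocentres in the product as drawn. How high is the saddle point that leads there?

No structure was relaxed in a solvent: each number there rests on single points at the gas-phase geometries and is set against the gas phase; energies are electronic, at B3LYP-D3(BJ)/def2-SVP, the barrier counted from the complex of the two partners; 0.5 kcal/mol or less counts as about the same. For this saddle point the calculation arrives at a barrier of 10.8 kcal/mol in the gas phase. In acetonitrile the conductor-like model leaves the barrier unchanged to the tenth of a kcal/mol and SMD raises it by 0.1 kcal/mol: both count as about the same as in the gas phase. In toluene the conductor-like model leaves the barrier unchanged to the tenth of a kcal/mol and SMD raises it by 0.2 kcal/mol: both count as about the same as in the gas phase. In the conductor-like model the barrier comes out about the same in acetonitrile and in toluene: 0.0 kcal/mol apart. By charge is meant the IAO charge. The labelled atoms are C2, the carbon with the methyl and phenyl groups, N6 and N9, the two nitrogens, and C4 and C5, the two alkene carbons of the ring; at them C2-C5 and N9-C4 form, and C2-N6 and C4-C5 drop to a single bond. At the transition state the labelled atoms bear about as much charge, signs aside, as at the reactant end of the path. In every 100 steps computed alike whose labelled atoms bear about as much charge, signs aside, at the transition state, acetonitrile in the conductor-like model lowers the barrier in 55, raises it in 12 and leaves it about the same in 33: this step belongs to the 33 with about the same barrier; in SMD acetonitrile leaves this step's barrier about the same.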